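If all I have is the drawn molecule, how close can I get to the barrier and the transition state of this ring closure?

Let us take one case and follow a forecaster who stood where you stand. That forecaster could see the structures, the bonds that change, the level of theory, the medium and what was asked, and it could see no number from the calculation. Here is what it had in front of it: `F/[CH:3]=[CH:2]/[CH:1]=[CH:5]/COC/[CH:9]=[CH:4]/F>>F[C@H:3]1[CH:2]=[CH:1][C@H:5]2COC[C@H:9]2[C@@H:4]1F`. As drawn, from left to right, this step is an intramolecular Diels-Alder reaction.

Read the labels along the chain with me. C3 carries a fluorine and is double-bonded to C2. C2 is joined to C1, and C1 is double-bonded to C5. From C5 a tether of three atoms runs out: a methylene group, an oxygen, a second methylene group. That tether ends on C9, which is double-bonded to C4, and C4 carries the second fluorine. Two bonds form, C3-C4 and C5-C9. In the drawn product C2-C1 rises to a double bond, while C3-C2, C1-C5 and C4-C9 each drop to a single bond. The product as drawn holds a six-membered carbon ring fused to a five-membered ring that contains the oxygen.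

Now follow how the forecaster reasoned. The forecaster reasoned that neither partner was electronically activated. It thought that no strong donor-acceptor pairing would lower the barrier. The forecaster judged that the tether would help and that reaching a folded geometry would cost some energy. The diene would have to adopt its s-cis conformation as well, and that should cost energy relative to the extended reactant. The forecaster inferred a figure for the barrier from these considerations.

The forecaster expected the two forming bonds to be unequal. It reasoned that the short tether would pull C5 and C9 together, so C5-C9 should be the more advanced and the shorter. The forecaster argued that the fluorines on C3 and C4 would repel slightly, so C3-C4 should lag and be the longer. The forecaster guessed a length for each bond. The forecaster concluded that both bonds would be partly formed and that the transition state would be central.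

Now we turn to the calculation, and to energy first. Unless something else is named, an energy here is an electronic energy at ωB97M-V/def2-TZVP on geometries from B3LYP-D3(BJ)/def2-SVP in the gas phase and a barrier is counted from the reactant at its lowest located minimum. Across the whole step the calculation gives a reaction energy of -42.4 kcal/mol at ωB97M-V/def2-TZVP//B3LYP-D3(BJ)/def2-SVP in the gas phase, in electronic energy, between the reactant and the product, each at its lowest located minimum. Does the medium move the barrier? At B3LYP-D3(BJ)/def2-SVP, in electronic energy, the SMD (solvation model based on density) continuum model of toluene in place of the gas phase moves the barrier, counted from the reactant at its lowest located minimum, by 0.5 kcal/mol: the two values count as about the same. At B3LYP-D3(BJ)/def2-SVP, in electronic energy, the SMD (solvation model based on density) continuum model of acetonitrile in place of the gas phase moves the barrier, counted from the reactant at its lowest located minimum, by 0.8 kcal/mol: the two values count as about the same. How high is the barrier itself? With the saddle point and the minima on both sides kept as optimised at B3LYP-D3(BJ)/def2-SVP, the barrier in electronic energy above the reactant at its lowest located minimum in the gas phase comes to 24.4 kcal/mol at B3LYP-D3(BJ)/def2-SVP, 24.3 kcal/mol at B3LYP-D3(BJ)/6-31G(d), 22.4 kcal/mol at PBE0-D3(BJ)/def2-SVP, 30.3 kcal/mol at ωB97X-D/6-311+G(d,p) and 29.4 kcal/mol at ωB97M-V/def2-TZVP. The blind forecast of 29.0 kcal/mol for the barrier in electronic energy above the reactant at its lowest located minimum at ωB97M-V/def2-TZVP//B3LYP-D3(BJ)/def2-SVP in the gas phase lies 0.4 kcal/mol under the calculated value and counts as a hit.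

Next comes the geometry. The path has a single stage. The ring fusion at the saddle point is cis. Take the bond between the two fluorine-bearing carbons. The optimised structure has a C3-C4 distance of 2.21 Å at the transition state. The forecast of 2.35 Å for C3-C4 is 0.14 Å longer than the calculated value and counts as a hit. Over at the tether, the same structure has a C5-C9 distance of 2.25 Å. The forecast of 2.15 Å for C5-C9 is 0.10 Å shorter than the calculated value and counts as a hit. C3-C4 at the transition state, 2.21 Å, is shorter than C5-C9, 2.25 Å. For scale, the finished rings have a C3-C4 distance of 1.52 Å at the product end of the path and a C5-C9 distance of 1.54 Å.

One convention comes in here: by bond order is meant the Wiberg bond order in the IAO basis, by charge the IAO charge, at B3LYP-D3(BJ)/def2-SVP. At the saddle point the calculation shows a bond order of 0.34 for C3-C4 at the transition state and a bond order of 0.34 for C5-C9. Along the old diene stand a bond order of 1.39 for C2-C1, a bond order of 1.45 for C3-C2 and a bond order of 1.47 for C1-C5. The old dienophile bond has a bond order of 1.48 for C4-C9. C3-C4 and C5-C9 are about equally far along at the transition state. The two forming bonds have made 34% of their change in bond order on average at the transition state. The blind forecast that the transition state would be central does not hold: the saddle point is early.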